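Begin at the reactant end of the path, before any bond has started to change, with the whole step in front of you: `C/[CH:2]=[CH:9]/[CH:4]=[CH:7]\[C:3](C(F)(F)F)=[C:5]=O>>C[C@H:2]1[CH:9]=[CH:4][CH:7]=[C:3](C(F)(F)F)[C:5]1=O`. As drawn, from left to right, this step is a six-electron ring closure of a dienylketene to a cyclohexa-2,4-dienone.

What do you have on the left? One open chain, `C/[CH:2]=[CH:9]/[CH:4]=[CH:7]\[C:3](=[C:5]=O)C(F)(F)F`, and you can walk along it atom by atom. A methyl group sits on C2. C2 is double-bonded to C9, C9 is singly bonded to C4, C4 is double-bonded to C7, and C7 is singly bonded to C3. C3 is double-bonded to C5, and C5 is double-bonded to oxygen: that end of the chain is the ketene unit. Count the carbon-carbon double bonds and you reach three, each separated from the next by one single bond.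

What sits on the reacting atoms? The new bond joins the two ends of the chain, C2 and C5. C2 carries one hydrogen and the methyl group. C5 carries the oxygen and no hydrogen. Next to C5, on C3, stands the trifluoromethyl group, and C3 has no hydrogen either. C9, C4 and C7 each carry one hydrogen and nothing else.

Now read the right-hand side, `C[C@H:2]1[CH:9]=[CH:4][CH:7]=[C:3](C(F)(F)F)[C:5]1=O`. What has to change to get there? One bond forms: C5-C2 closes the chain into a six-membered ring of C2, C9, C4, C7, C3 and C5. Then walk around that ring from C2. C9-C2 drops to a single bond. C4-C9 rises to a double bond. C7-C4 drops to a single bond. C3-C7 rises to a double bond. C5-C3 drops to a single bond. The oxygen stays double-bonded to C5, which is now a ring ketone carbon standing between C2 and C3.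

Look at the neighbours of that carbonyl carbon in the product. On one side is C2, now bonded to its hydrogen, its methyl group, C9 and C5. On the other side is C3, still bearing the trifluoromethyl group and now double-bonded to C7.

How far has the new bond come when the path passes its saddle point?

A bond's progress is the share made of its change in Wiberg bond order from end to end of the path; the energies, electronic, in the gas phase, at B3LYP-D3(BJ)/def2-SVP, count from the minimum at the reactant end of the path. 5.6 kcal/mol up to the saddle point, -27.7 kcal/mol from end to end of the path. The saddle point in numbers: C5-C2 2.19 Å (bond order 0.29). At the saddle point the forming bond has come 28% of its way; its class, 176 steps computed alike, has a median of 26%, with eight of ten from 24% to 29%: this step lies at the upper edge of that span, within a point of its end. These steps split at their median reaction energy, -29.4 kcal/mol: the more downhill half has its saddle points at a median of 25%, the other half at 28%: in this class the bonds have come less far at the saddle points of the more downhill steps; this step is of the less downhill half. Its class beside two others computed alike, in the order of their median reaction energies; each gives that median and the median of how far the bonds have come at the saddle points: 238 steps of the kind a hydride shift from boron to carbon in the Lewis adduct of a borane and a carbonyl compound: -37.7 kcal/mol, 9%; this step's own class, 176 steps: -29.4 kcal/mol, 26%; 49 steps of the kind a 1,5-shift of a silyl group between the two oxygens of a silyl enol ether of a 1,3-dicarbonyl compound: +0.7 kcal/mol, 50%. A next step of this step's class has 3 points to allow for around the class's median: eight of ten or more of its steps keep within that; less far the more downhill that next step is.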